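At the saddle point of `c1(c(C)c2c(cc1F)c(n(c(n2C1CC1)=O)N)=O)N1CC[C@H](C1)[C@H](CC)[NH2+:2][C@@:4](Oc1ccccc1)(C)[O-:6].c1c[nH:7][c:9](=[O:10])cc1>>c1c2c(n(C3CC3)c(n(N)c2=O)=O)c(C)c(N2C[C@@H](CC2)[C@H](CC)[NH:2][C@@:4](C)([OH:6])Oc2ccccc2)c1F.[OH:10][c:9]1[n:7]cccc1`, which atom lies nearest to each of the two hydrogens H2 and H7? In kind, the step is a proton relay via 2-pyridone that turns a zwitterionic tetrahedral adduct into the neutral form.

The drawn structures name the atoms concerned. In the substrate, N2 carries H2 and a positive formal charge, and O6 carries a negative formal charge. N2 and O6 are both bonded to C4, which also bears a methyl group and a phenoxy group. The remaining neighbour of N2 is a carbon with an ethyl group and a pyrrolidine ring. In the pyridone, H7 stands on the ring nitrogen N7, and the neighbouring ring carbon C9 bears O10 as a carbonyl oxygen. In the products, the former H7 is bonded to O6 and the former H2 to O10, and both molecules are neutral. Two bonds form, O6-H7 and H2-O10, and two break, N2-H2 and N7-H7. The pyridone thus gives up H7 at its nitrogen and takes up H2 at its oxygen. At the saddle point, does each hydrogen lie nearer its old partner or its new one, and do H2 and H7 stand alike?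

The bonds of H7 measure an N7-H7 distance of 1.05 Å at the reactant end of the path and an O6-H7 distance of 0.99 Å at the path's product end. Between them, the saddle point has an O6-H7 separation of 1.19 Å in the transition state and an N7-H7 distance of 1.31 Å at the saddle point. The bonds of H2 measure an N2-H2 distance of 1.05 Å at the start of the path and an H2-O10 distance of 0.99 Å at the product end of the path. For this hydrogen, the saddle point has H2-O10 of length 1.50 Å in the transition state and an N2-H2 distance of 1.10 Å at the saddle point.

How much bond is present at each of these contacts? In this text, bond orders are Wiberg values, from GFN2-xTB. Around H7 the optimised structure has an O6-H7 bond order of 0.47 in the transition state and an N7-H7 bond order of 0.40. Around H2 it has an H2-O10 bond order of 0.18 and an N2-H2 bond order of 0.70.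

What of the two carbon-oxygen bonds beside the receiving oxygens? C4-O6 is drawn single on both sides, and O10-C9 drops to a single bond in the product. The saddle point shows a C4-O6 bond order of 1.16 at the saddle and an O10-C9 bond order of 1.39.

What is the barrier, and where does the step end? For the energies, barriers start from the reactant-side minimum, as gas-phase electronic energy, unless noted; at the start of the path the molecules lie together as one complex. The neural network potential OrbMol v2 gave both geometries and energies. The calculation finds a 3.9 kcal/mol barrier. Beside it stands a reaction energy that comes to -6.1 kcal/mol from start to end of the path, with the products still together as one complex. The barrier rests on one starting conformer. The potential stands in for ωB97M-V in def2-TZVPD. A correction fitted to DFT on related steps lowered the energy of the saddle point by three tenths of a kcal/mol.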